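Begin at the reactant end of the path, before any bond has started to change. Take the whole step as drawn: `CC[C@@H]1[C@@H](C(=O)OC)[C@:9]2(C)[N:4]=[CH:2][C@H:8]1[N:7]=[N:5]2>>CC[C@@H]1[C@@H](C(=O)OC)[C:9](C)=[N:4][CH:2]=[CH:8]1.[N:7]#[N:5]`. The step drawn here, read from left to right, is a retro-Diels-Alder loss of dinitrogen from the bicyclic adduct of an azine and an alkene.

What do you have on the left? One bicyclic molecule, `CC[C@@H]1[C@@H](C(=O)OC)[C@:9]2(C)[N:4]=[CH:2][C@H:8]1[N:7]=[N:5]2`, with two bridgehead carbons, C9 and C8. Three bridges of two atoms each join them. One bridge is the pair N4 and C2, linked by a double bond, with N4 on C9 and C2 on C8. Another is the pair N5 and N7, also linked by a double bond, with N5 on C9 and N7 on C8. The remaining bridge is a pair of ring carbons that carry no labels, each with one hydrogen.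

What sits on the reacting atoms? C9 carries a methyl group and no hydrogen. C8 carries one hydrogen, and so does C2. N4, N5 and N7 carry nothing beyond their ring bonds. And next to them? The unlabelled ring carbon on C9 bears the methyl ester group, and the unlabelled ring carbon on C8 bears an ethyl group.

Which bonds break? Two of them: C9-N5 breaks and N7-C8 breaks. Both tie the nitrogen pair to a bridgehead, so N5 and N7 leave as one molecule, `[N:7]#[N:5]`. N5-N7 rises to a triple bond. Which bonds form? No atom takes a new partner in this step.

What happens to the atoms left behind? C9-N4 rises to a double bond, C2-N4 drops to a single bond, and C8-C2 rises to a double bond. The other product is `CC[C@H]1[CH:8]=[CH:2][N:4]=[C:9](C)[C@@H]1C(=O)OC`, a six-membered ring with one nitrogen in it. Walk around that ring: N4 lies between C9 and C2, C2 is joined to C8, C8 is joined to the carbon with the ethyl group, and the carbon with the ester group closes the way back to C9. C9 keeps its methyl group. The ester group still stands next to C9, and the ethyl group still stands next to C8.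

A bond's progress is the share made of its change in Wiberg bond order from end to end of the path; the energies, electronic, in the gas phase, at B3LYP-D3(BJ)/def2-SVP, count from the minimum at the reactant end of the path. 6.8 kcal/mol is the barrier, -34.8 kcal/mol the reaction energy. At the saddle point C9-N5 measures 1.81 Å (bond order 0.57) and N7-C8 measures 1.83 Å (bond order 0.58). 38%: so far, on the mean, the two breaking bonds have come at the saddle point; over 376 steps of the class, computed alike, the median is 39%, and the middle eight tenths run from 36% to 42%: this step lies inside that span. These steps split at their median reaction energy, -35.3 kcal/mol: the more downhill half has its saddle points at a median of 38%, the other half at 39%: within a point of each other: in this class the two halves do not part; this step is of the less downhill half. Three classes computed alike, in the order of their median reaction energies, each with that median and with the median of how far the bonds have come at its saddle points: this step's class, 376 steps: -35.3 kcal/mol, 39%; a gas-phase addition of the O-H bond of a single water or alcohol molecule across a carbonyl oxide, 79 steps: -31.0 kcal/mol, 27%; a loss of dihydrogen from a cyclohexa-1,4-diene to an arene, 113 steps: -2.4 kcal/mol, 48%. Within 3 points of the median of this step's class: there lie eight of ten or more of its steps, and so much a next step of the class has to allow for.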